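Exam question: which bonds have to be made and broken in `[BH3-:9][NH3+:3].Clc1cccc([N:6]=[CH2:1])c1>>[BH2:9][NH2:3].Clc1cccc([NH:6][CH3:1])c1`, where does this step stand in its class, and what margin belongs on a further step of that class? As drawn, from left to right, this step is a transfer of two hydrogens from an amine borane to an imine. The bonds to be made are H3-N6 and H9-C1; the bonds to be broken are H3-N3 and B9-H9. On the left stands the amine borane `[BH3-:9][NH3+:3]`, drawn with a formal negative charge on B9 and a formal positive charge on N3. B9 bears three hydrogens, H9 among them, and N3 bears three hydrogens, H3 among them. Beside it stands the imine `[CH2:1]=[N:6]c1cccc(Cl)c1`. Its C1 is a methylene end, double-bonded to N6, and N6 carries a benzene ring with a chlorine meta to N6. H3 leaves N3 and passes to N6; H9 leaves B9 and passes to C1. C1-N6 drops to a single bond. On the right stand two molecules. `[BH2:9][NH2:3]` is drawn neutral, with two hydrogens on B9 and two on N3. `[CH3:1][NH:6]c1cccc(Cl)c1` is the amine in which C1 is a methyl carbon and N6 bears one hydrogen, the ring and C1. The energies are electronic, in the gas phase; both levels are run on one set of geometries, from B3LYP-D3(BJ)/def2-SVP; each reaction energy is taken between the separate, relaxed molecules of the two sides. For this step the calculation gives a reaction energy of -36.9 kcal/mol at M06-2X/def2-TZVP and of -35.4 kcal/mol at ωB97M-V/def2-TZVP: a shift of +1.5 kcal/mol. For this class (127 counted steps), the median shift is +1.2 kcal/mol, with eight of ten between +0.8 kcal/mol and +1.6 kcal/mol; among those counted, this step lies inside that span. With a further step of this class in hand, the estimate of the reaction energy at ωB97M-V/def2-TZVP is the value at M06-2X/def2-TZVP plus 1.2 kcal/mol, with a margin of 0.4 kcal/mol, as far as that span reaches from the median; that margin is on the change of level alone. For this step the rule yields -36.9 kcal/mol plus 1.2 kcal/mol, that is -35.7 kcal/mol; the value computed at ωB97M-V/def2-TZVP is -35.4 kcal/mol; 0.3 kcal/mol apart, inside the margin.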